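In `O=[C:3]1[CH:6]=[C:1](Cl)[C@H:2]1c1ccncc1>>O=[C:3]=[CH:6]/[C:1](Cl)=[CH:2]/c1ccncc1`, what has to happen at C3-C2, C3-C6, C1-C2 and C6-C1?

The step drawn here, read from left to right, is an electrocyclic ring opening of a cyclobutenone to a vinylketene.

Start with the reactant, a four-membered ring of C3, C6, C1 and C2. C3 is the carbonyl carbon, double-bonded to oxygen and joined inside the ring to C6 and C2. C6 carries one hydrogen and is double-bonded to C1, and C1 carries the chlorine. C2 is the saturated ring carbon and a stereocentre as drawn; it carries one hydrogen and a pyridine ring, attached through the carbon opposite the ring nitrogen.

Now take the bonds. The one bond that breaks is C3-C2, and the ring opens with it. No new bond forms between atoms that were apart. C3-C6 rises to a double bond. C1-C2 rises to a double bond. C6-C1 drops to a single bond. The product is an open chain, with C3 double-bonded to both oxygen and C6, and with the pyridine ring at the C2 end.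

Barriers are heights above the reactant at its lowest located minimum; the level is B3LYP-D3(BJ)/def2-SVP throughout, and the kind of energy is electronic; no structure was relaxed in a solvent model: each such model acts on the gas-phase geometries as they are.

From the gas phase to a conductor-like polarizable continuum model of acetonitrile this step's barrier goes from 18.1 kcal/mol to 19.3 kcal/mol, a shift of +1.2 kcal/mol with the change of medium.

Across the 919 steps counted in this class, a median shift of +1.4 kcal/mol is found, and a span of +0.4 kcal/mol to +2.1 kcal/mol for eight of ten; this step, itself counted, lies within that span.

If a further step of this class is in question, add 1.4 kcal/mol to the value in the gas phase, and the result estimates that step's barrier in the conductor-like model of acetonitrile; the margin on that is 1.0 kcal/mol (so far does the span reach from its median); such a margin leaves the continuum model's own error aside; with 1.0 kcal/mol of margin on 1.4 kcal/mol, eight cases of ten share the sign of the shift, while its size runs from +0.4 kcal/mol to +2.1 kcal/mol.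

This step's barrier by the rule is 18.1 kcal/mol plus 1.4 kcal/mol, which is 19.5 kcal/mol; in the conductor-like model of acetonitrile the calculation finds 19.3 kcal/mol, a distance of 0.2 kcal/mol, inside the margin; had nothing been added, 1.2 kcal/mol would lie between the two.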